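In `O=[N+]([O-])c1cccc([C:4]([CH:5]=[C:9]=[O:2])=[O:7])c1.C[C:1]#[C:8]C>>C[c:1]1[o:7][c:4](-c2cccc([N+](=O)[O-])c2)[cH:5][c:9](=[O:2])[c:8]1C` two new bonds have to be made, O7-C1 and C9-C8. Nothing is drawn as broken outright. O7 starts as the ketone oxygen on C4, and C9 is the central carbon of the ketene, carrying O2. C1 and C8 are the alkyne carbons, each with a methyl group on it. The benzene ring on C4, with its nitro group, takes no part in the bonds drawn. On the way to the product, O7-C4 drops to a single bond, C5-C9 drops to a single bond and C4-C5 rises to a double bond. C1-C8, a triple bond in the alkyne, drops to a double bond. The new ring in the product has six atoms: O7, C4, C5, C9, C8 and C1. The step drawn here, read from left to right, is a [4+2] cycloaddition of an alpha-oxoketene with an alkyne to a 4H-pyran-4-one.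

What does it cost to bring the two molecules to the saddle point, and what is the energy balance for the whole step? How far do those figures differ when the same structures are taken to other levels?

The saddle point and the minima on both sides were optimised at B3LYP-D3(BJ)/def2-SVP in the gas phase, and every other level here is a single point on those structures. The level is B3LYP-D3(BJ)/def2-SVP in the gas phase and the energies are given in electronic energy, unless something else is named; a barrier is counted from the separated molecules. In the calculation, getting the pair to the saddle point costs a 12.7 kcal/mol barrier in electronic energy above the separated molecules at B3LYP-D3(BJ)/def2-SVP in the gas phase. For the whole step to `Cc1oc(-c2cccc([N+](=O)[O-])c2)cc(=O)c1C`, the computed figure is a -60.7 kcal/mol reaction energy in electronic energy between the separate, relaxed molecules of the two sides at B3LYP-D3(BJ)/def2-SVP in the gas phase.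

Now the single points, one name at a time. The opening one, B3LYP/6-31G(d), puts on the step a 17.7 kcal/mol barrier in electronic energy above the separated molecules at B3LYP/6-31G(d)//B3LYP-D3(BJ)/def2-SVP in the gas phase. For the whole step it shows a -54.0 kcal/mol reaction energy in electronic energy between the separate, relaxed molecules of the two sides at B3LYP/6-31G(d)//B3LYP-D3(BJ)/def2-SVP in the gas phase. In electronic energy in the gas phase, the change from B3LYP-D3(BJ)/def2-SVP to B3LYP/6-31G(d)//B3LYP-D3(BJ)/def2-SVP raises the barrier, counted from the separated molecules, by 5.0 kcal/mol.

Keep the basis set and turn to B3LYP-D3(BJ)/6-31G(d). This single point carries a 10.8 kcal/mol barrier in electronic energy above the separated molecules at B3LYP-D3(BJ)/6-31G(d)//B3LYP-D3(BJ)/def2-SVP in the gas phase. Its figure for the whole step is a -61.5 kcal/mol reaction energy in electronic energy between the separate, relaxed molecules of the two sides at B3LYP-D3(BJ)/6-31G(d)//B3LYP-D3(BJ)/def2-SVP in the gas phase. In electronic energy in the gas phase, the change from B3LYP-D3(BJ)/def2-SVP to B3LYP-D3(BJ)/6-31G(d)//B3LYP-D3(BJ)/def2-SVP lowers the barrier, counted from the separated molecules, by 1.9 kcal/mol.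

The same basis set stands in M06-2X/6-31G(d). There the step carries a 17.4 kcal/mol barrier in electronic energy above the separated molecules at M06-2X/6-31G(d)//B3LYP-D3(BJ)/def2-SVP in the gas phase. The balance for the whole step reads as a -61.5 kcal/mol reaction energy in electronic energy between the separate, relaxed molecules of the two sides at M06-2X/6-31G(d)//B3LYP-D3(BJ)/def2-SVP in the gas phase. In electronic energy in the gas phase, the change from B3LYP-D3(BJ)/def2-SVP to M06-2X/6-31G(d)//B3LYP-D3(BJ)/def2-SVP raises the barrier, counted from the separated molecules, by 4.7 kcal/mol.

Swapping the basis set under that name brings us to M06-2X/6-311+G(d,p). The calculation now has a 19.5 kcal/mol barrier in electronic energy above the separated molecules at M06-2X/6-311+G(d,p)//B3LYP-D3(BJ)/def2-SVP in the gas phase. Beside it stands a -54.6 kcal/mol reaction energy in electronic energy between the separate, relaxed molecules of the two sides at M06-2X/6-311+G(d,p)//B3LYP-D3(BJ)/def2-SVP in the gas phase. In electronic energy in the gas phase, the change from B3LYP-D3(BJ)/def2-SVP to M06-2X/6-311+G(d,p)//B3LYP-D3(BJ)/def2-SVP raises the barrier, counted from the separated molecules, by 6.8 kcal/mol.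

The closing name is ωB97X-D/6-311+G(d,p), on that same basis set. Here the step carries a 19.0 kcal/mol barrier in electronic energy above the separated molecules at ωB97X-D/6-311+G(d,p)//B3LYP-D3(BJ)/def2-SVP in the gas phase. The whole step stands at a -54.9 kcal/mol reaction energy in electronic energy between the separate, relaxed molecules of the two sides at ωB97X-D/6-311+G(d,p)//B3LYP-D3(BJ)/def2-SVP in the gas phase. In electronic energy in the gas phase, the change from B3LYP-D3(BJ)/def2-SVP to ωB97X-D/6-311+G(d,p)//B3LYP-D3(BJ)/def2-SVP raises the barrier, counted from the separated molecules, by 6.3 kcal/mol.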